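`COCCC[S@H+:9][Si-:6](C)C`

Look at sulfur first. As drawn, S9 carries three things: the hydrogen H9, a chain of three carbons ending in a methoxy group, and the silicon Si6. Si6 holds two methyl groups besides its bond to sulfur, and it has no hydrogen of its own. The drawing puts a plus charge on S9 and a minus charge on Si6, right next to each other. The whole change is written as `COCCC[S@H+:9][Si-:6](C)C>>COCCC[S:9][SiH:6](C)C`.

As drawn, from left to right, this step is a shift of a hydrogen from sulfur to silicon in the Lewis adduct of a silylene with a single thiol molecule, the second half of the insertion into the S-H bond, computed in the gas phase.

Reading the two sides against each other, Si6-H9 forms and S9-H9 breaks. S9 keeps its chain and stays attached to Si6, the methyl groups stay where they are, and the product has no formal charges left. The methoxy oxygen sits three carbons away from S9, and none of its bonds changes.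

What is open can be put as questions. How high is the saddle point between these two structures? Does that figure hold still when the same geometries go to other methods? What happens to it in a continuum solvent? And where does the product end up relative to the reactant?

One saddle point can carry several figures, all of them correct, and each one needs its terms stated. Here the level is ωB97M-V/def2-TZVP//B3LYP-D3(BJ)/def2-SVP in the gas phase, the energies are given in electronic energy and a barrier is counted from the reactant at its lowest located minimum, unless something else is named. For this hydrogen shift the calculation finds a barrier that comes to 13.6 kcal/mol above the reactant at its lowest located minimum, in electronic energy at ωB97M-V/def2-TZVP//B3LYP-D3(BJ)/def2-SVP in the gas phase.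

Anyone planning around a figure like that asks what becomes of it when the geometries stay and the method changes. Keeping the structures of the saddle point and of the minima on both sides as B3LYP-D3(BJ)/def2-SVP gave them, the barrier in electronic energy above the reactant at its lowest located minimum in the gas phase is 10.5 kcal/mol at B3LYP-D3(BJ)/def2-SVP, 12.3 kcal/mol at M06-2X/def2-TZVP, 11.8 kcal/mol at ωB97X-D/def2-SVP, 11.4 kcal/mol at ωB97X-D/def2-TZVP and 13.6 kcal/mol at ωB97M-V/def2-TZVP. Set against the geometry's own level, from B3LYP-D3(BJ)/def2-SVP to M06-2X/def2-TZVP//B3LYP-D3(BJ)/def2-SVP the barrier, counted from the reactant at its lowest located minimum, rises by 1.8 kcal/mol; both barriers are in electronic energy in the gas phase. The next comparison runs the same way: from B3LYP-D3(BJ)/def2-SVP to ωB97X-D/def2-SVP//B3LYP-D3(BJ)/def2-SVP the barrier, counted from the reactant at its lowest located minimum, rises by 1.3 kcal/mol; both barriers are in electronic energy in the gas phase. For the last of these comparisons, from B3LYP-D3(BJ)/def2-SVP to ωB97X-D/def2-TZVP//B3LYP-D3(BJ)/def2-SVP the barrier, counted from the reactant at its lowest located minimum, moves by 0.9 kcal/mol: the two values count as about the same; both barriers are in electronic energy in the gas phase.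

The reactant carries a plus and a minus on neighbouring atoms, and a chemist will ask about the solvent next. Acetonitrile comes first: the barrier, counted from the reactant at its lowest located minimum, rises by 1.9 kcal/mol on the way from the gas phase into a conductor-like polarizable continuum model of acetonitrile, at B3LYP-D3(BJ)/def2-SVP, in electronic energy. With the second acetonitrile model, the barrier, counted from the reactant at its lowest located minimum, rises by 2.1 kcal/mol on the way from the gas phase into the SMD (solvation model based on density) continuum model of acetonitrile, at B3LYP-D3(BJ)/def2-SVP, in electronic energy. For toluene, the barrier, counted from the reactant at its lowest located minimum, moves by 0.9 kcal/mol on the way from the gas phase into the SMD (solvation model based on density) continuum model of toluene, at B3LYP-D3(BJ)/def2-SVP, in electronic energy: the two values count as about the same.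

The path ends at `COCCC[S:9][SiH:6](C)C`, with the former H9 on Si6. The step shows a -54.4 kcal/mol reaction energy between the minima at the two ends of the path, in electronic energy at B3LYP-D3(BJ)/def2-SVP in the gas phase. The calculation gives a -56.6 kcal/mol reaction energy between the minima at the two ends of the path, in electronic energy at ωB97M-V/def2-TZVP//B3LYP-D3(BJ)/def2-SVP in the gas phase.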